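The ring at the saddle point of this step has five atoms, and every bond that changes lies inside it. The reaction, with those five atoms labelled, is `C[S:6][O:2][C@@H:7](c1ccc(F)cc1)[C:4]#[CH:5]>>C[S@:6]([CH:5]=[C:4]=[CH:7]c1ccc(F)cc1)=[O:2]`.

Left side first, reading the drawing. This is a sulfenate ester: S6 carries a methyl group and a single bond to O2, and O2 is joined to C7. C7 is a propargylic carbon with a hydrogen, a para-fluorophenyl ring and the alkyne of C4 and C5. C5 is the terminal alkyne carbon and has a hydrogen. The right side is an allenyl sulfoxide: S6 has the methyl group, a double bond to O2 and a bond to C5, and the chain C5, C4, C7 is the allene.

Now count neighbours, atom by atom. S6 starts with two, the methyl carbon and O2, and ends with three, C5 being the new one. O2 starts with two, S6 and C7, and ends with S6 alone. C5 starts with two, its hydrogen and C4, and ends with three. C4 keeps the same two neighbours, C5 and C7. C7 goes from four neighbours to three. So C5-S6 forms and C7-O2 breaks: one bond forms, one breaks. The other three bonds of the ring stay in place and change order. C4-C7 rises to a double bond, O2-S6 rises to a double bond, and C5-C4 drops from the triple bond of the alkyne to a double bond. The net result is that the sulfur, still holding O2, is bonded to the other end of the three-carbon chain. The reactant is drawn with a stereo mark on C7, the product with one on S6.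

How high is the saddle point of this rearrangement?

No structure was relaxed in a solvent: each number there rests on single points at the gas-phase geometries and is set against the gas phase; energies are electronic, at B3LYP-D3(BJ)/def2-SVP, the barrier counted from the minimum at the reactant end of the path; 0.5 kcal/mol or less counts as about the same. The calculation finds a barrier of 18.3 kcal/mol in the gas phase for this step. S6 keeps its methyl group on both sides of the arrow. The conductor-like model leaves the barrier unchanged to the tenth of a kcal/mol in acetonitrile and leaves it unchanged to the tenth of a kcal/mol in toluene: both count as about the same as in the gas phase. C7 keeps its hydrogen and its aryl ring on both sides as well. SMD lowers the barrier by 0.2 kcal/mol in acetonitrile and lowers it by 0.4 kcal/mol in toluene: both count as about the same as in the gas phase. Which of the two continuum models is used, the conductor-like one or SMD, moves the barrier by no more than 0.5 kcal/mol for either solvent. Charges are IAO charges. The labelled atoms are S6, O2, C7, C4 and C5 as drawn, where C5-S6 forms, C7-O2 breaks, C4-C7 and O2-S6 rise to double bonds, and C5-C4 drops to a double bond. The labelled atoms bear 0.42 e more charge, whatever its sign, at the transition state than at the reactant end of the path. Take 100 steps computed alike whose labelled atoms bear over 0.10 e more charge, signs aside, at the transition state: acetonitrile in the conductor-like model lowers the barrier in 64 of them, leaves it about the same in 20 and raises it in 16; this step is among the 20 with about the same barrier; in SMD acetonitrile leaves this step's barrier about the same.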